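The question is how high the barrier of the step `c1ccc(n[n:4]1)N1CCN(CC1)Cc1nc2c(cccc2)[nH]1.C[CH2:1][Br:6]>>n1c2c(cccc2)[nH]c1CN1CCN(c2n[n+:4](ccc2)[CH2:1]C)CC1.[Br-:6]` is, and how long N4-C1 and C1-Br6 are at its transition state.

What the forecaster could see were the structures and the bonds that change; what it could not see was any number of the calculation. In kind, the step is a displacement of halide from an alkyl halide by a pyridine-type nitrogen. In the drawing N4 is a ring nitrogen of the substrate, and C1 is the methylene carbon of the bromoethane, bonded to Br6. N4-C1 forms and C1-Br6 breaks.

The forecaster reasoned that two neutral partners would become a cation and an anion. It concluded that the energy should climb steeply toward the transition state. The forecaster judged the lone pair of N4 to be only modestly basic. It thought the neighbouring ring nitrogen might raise the reactivity slightly by lone-pair repulsion, and it reasoned that this nitrogen would also withdraw electron density. The forecaster expected the amino substituent to donate into the ring and help with the positive charge. It expected the large, polarisable substrate to stabilise the ionic transition state too, and these effects should lower the barrier somewhat. It reasoned that the methyl group on C1 would add a cost against that. The forecaster inferred a single figure for the barrier from these effects.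

The forecaster expected C1-Br6 to stretch well beyond its normal length because bromide would have to be largely expelled for the ion-pair attraction to take over. It expected N4-C1 to be well developed and noticeably longer than the final bond.

Behind both geometries and energies stands OrbMol v2, which is a neural network potential. Counting starts at the complex of both partners, in gas-phase electronic energy, save where noted.

For this step the calculation gives a barrier of 28.9 kcal/mol, and the blind guess of 26.0 kcal/mol for the barrier proved 2.9 kcal/mol too low. The path began from one starting conformer.

GFN2-xTB gave charges and Wiberg bond orders. Now the carbon-bromine bond, where the computed structures have a C1-Br6 separation of 1.96 Å at the reactant end. Beside it stand C1-Br6 with a bond order of 0.50 in the transition state and C1-Br6 measuring 2.53 Å at the saddle point. The forecast of 2.50 Å for C1-Br6 lay 0.03 Å too short.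

On the nitrogen side the calculation places N4-C1 measuring 1.48 Å at the path's end. The optimised saddle point has N4-C1 with a bond order of 0.35 in the transition structure and N4-C1 measuring 1.98 Å at the saddle point. The forecast of 2.02 Å for N4-C1 ended up 0.04 Å too long. The potential aims to copy ωB97M-V in def2-TZVPD.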